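Look at the drawing and ask what sits on the reacting atoms: `COC(=O)[N:3]=[N+:8]=[N-:7].C[C:2]#[C:1]C(F)F>>COC(=O)[n:3]1[n:8][n:7][c:2](C)[c:1]1C(F)F`. As drawn, from left to right, this step is a 1,3-dipolar cycloaddition of an azide to an alkyne. What does the azide carry? Its chain runs N3, N8, N7: N3 bears the methoxycarbonyl group through that group's carbonyl carbon, N8 has the formal plus charge, and N7, at the end of the chain, has the formal minus charge. And the alkyne? C1 and C2 are the two carbons of the triple bond; C1 bears a difluoromethyl group, C2 a methyl group. Which bonds must you draw new? Two: N3-C1 forms and N7-C2 forms. You can read the pairing straight from the drawing: the nitrogen with the methoxycarbonyl group joins the carbon with the difluoromethyl group, and the end of the azide chain joins the carbon with the methyl group. What is new in the product? A ring of five atoms, N3, N8, N7, C2 and C1, with no formal charges, and the carbon-carbon triple bond is gone. Gas phase, electronic energies, barriers from the complex of the two partners; the geometries come from B3LYP-D3(BJ)/def2-SVP. From B3LYP/def2-SVP to B3LYP-D3(BJ)/def2-SVP this step's barrier goes from 22.8 kcal/mol to 21.5 kcal/mol: by -1.3 kcal/mol. Over 34 steps of the class, computed alike, that change has a median of -1.1 kcal/mol; its middle eight tenths run from -2.0 kcal/mol to -0.1 kcal/mol: this step lies inside that span. What carries over to a next step computed alike is the barrier at B3LYP/def2-SVP plus the class's median, with an allowance of 1.0 kcal/mol, as an estimate of the barrier at B3LYP-D3(BJ)/def2-SVP: it held in eight of ten or more of these steps. This step's own barriers, 22.8 kcal/mol at B3LYP/def2-SVP and 21.5 kcal/mol at B3LYP-D3(BJ)/def2-SVP, differ by 1.3 kcal/mol; adding the median gives 21.7 kcal/mol and leaves 0.2 kcal/mol: within the allowance. This step is not among the 34 steps counted.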